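What could the forecaster see, and what was hidden? It saw the drawn reactant `[H]/N=C1\C[CH2:5][C:3]1(C)[C-:4]=[NH2+:6]`, the drawn product `[H]/N=C1\C[CH2:5][C:4]([NH2:6])=[C:3]1C`, and the list of bonds that change. It saw no energy, no length and no bond order.

The drawings alone say this. The reactant holds a four-membered ring, and C3 is a ring carbon that bears a methyl group and the side carbon C4. C4 carries a formal negative charge and is joined to N6, which carries a formal positive charge. The ring methylene C5 leaves C3 and goes over to C4: C5-C3 breaks and C5-C4 forms. C4 thereby enters the ring, so the product ring has five members. C3, C4 and C5 are the three atoms that make up the reacting ring at the saddle point.

How high a barrier did the forecaster reason toward? The forecaster pictured C4 as a carbene carbon whose empty orbital is partly filled by the nitrogen lone pair. It reasoned that such a carbon would be a reluctant acceptor for the migrating carbon, so the barrier should be pushed up. It also expected the opening of the small ring to a five-membered one to pull the barrier down. The forecaster concluded that the two influences would balance.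

Which lengths did it reason toward? The forecaster expected C5 to bridge C3 and C4 at the saddle point. It thought that the breaking bond would be the shorter of the two, since the acceptor carbon should still be reluctant. Where on the path would the saddle point lie? The forecaster argued that a much more stable product and a stabilised starting carbon would offset each other, so the saddle point should be central.

What has to be known before these can be tested? The geometry comes before anything else. The calculation gives C5-C3 measuring 1.57 Å at the reactant end of the path, and C5-C4 measuring 1.51 Å at the product end of the path. Between these ends, the calculation gives lengths of 2.03 Å for C5-C4 and 1.95 Å for C5-C3 at the transition state. The motion across the saddle point is described by a single imaginary frequency of 591i cm-1, and the path runs in one stage.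

How far have the bonds changed there? A convention is needed for that question: the bond orders are of Wiberg's kind, in the IAO basis and the charges are IAO charges, at B3LYP-D3(BJ)/def2-SVP. With it, the calculation gives a C5-C4 bond order of 0.36 at the transition state and a C5-C3 bond order of 0.54. As a summary measure, the two forming and breaking bonds have made 39% of their change in bond order on average.

How high is the saddle point? Again a convention is needed: the level is ωB97M-V/def2-TZVP//B3LYP-D3(BJ)/def2-SVP in the gas phase and the energies are given in electronic energy, unless something else is named; a barrier is counted from the minimum at the reactant end of the path. The calculation gives a 23.4 kcal/mol barrier in electronic energy above the minimum at the reactant end of the path at ωB97M-V/def2-TZVP//B3LYP-D3(BJ)/def2-SVP in the gas phase. What does the choice of functional do to that figure? The calculation gives a 22.4 kcal/mol barrier in electronic energy above the minimum at the reactant end of the path at M06-2X/def2-TZVP//B3LYP-D3(BJ)/def2-SVP in the gas phase. For the whole step it gives a reaction energy of -62.6 kcal/mol in electronic energy between the minima at the two ends of the path at ωB97M-V/def2-TZVP//B3LYP-D3(BJ)/def2-SVP in the gas phase.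

Now the items, one by one. On the breaking bond: the blind forecast of 1.95 Å for C5-C3 at the transition state came out exactly right, which counts as a hit. On the forming bond: the forecast of 2.10 Å for C5-C4 came out 0.07 Å too long, which counts as a hit. On the place of the saddle point along the path: the blind forecast that the transition state would be central does not hold: the saddle point is early. On the barrier: the blind forecast of 18.0 kcal/mol for the barrier in electronic energy above the minimum at the reactant end of the path at ωB97M-V/def2-TZVP//B3LYP-D3(BJ)/def2-SVP in the gas phase came out 5.4 kcal/mol too low.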